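`O(C)c1cc(cc(c1OC)OC)-c1[n:1][c:2]([c:5]([nH]c1=O)[CH3:8])-[c:9]1[c:4]2c(ccc[cH:3]2)[nH][cH:6]1`

Study notes, rings first. The centre is a pyrazinone, a six-membered ring with nitrogens at opposite corners, a carbonyl group, and a hydrogen on the nitrogen beside that carbonyl. Off the carbon next to the carbonyl hangs a phenyl ring with methoxy groups on adjacent positions. On the far side of the ring, C2 holds an indole through C9, a carbon of its five-membered ring, by a single bond. Here it is: `O(C)c1cc(cc(c1OC)OC)-c1[n:1][c:2]([c:5]([nH]c1=O)[CH3:8])-[c:9]1[c:4]2c(ccc[cH:3]2)[nH][cH:6]1`

The source of both geometries and energies is the neural network potential OrbMol v2. Start and end are drawn alike, and the phenyl ring stays out of this story: the part that moves is the indole, spinning about C9-C2 against the central ring. No bond forms or breaks: this is the passage of two linked aromatic rings through a common plane. Now look at who flanks that bond. Of the four atoms beside the axis, C5 bears a methyl group, N1 is bare, C4 belongs to a fused ring and C6 bears a hydrogen. The indole nitrogen carries its hydrogen and sits beside C6, away from the turning bond. Going through the plane brings C4 past N1 and C6 past C5. The atoms to track are H3, on the benzene carbon bonded to C4, then H6, on C6, and H8, on the methyl carbon.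

Some things stay open from the drawing alone. How far apart do the ring planes stand at rest, and how far do they come together on the way over? How tight do the contacts get on each edge? Does the turning bond stretch under the load, and does the angle at C2 open up? How tall is the barrier, and do start and end sit level?

Geometry first, point by point. The angle between the two ring planes goes from about 35° in the starting form to 8° at the top of the barrier and to about 35° in the final form. The torsion angle C4-C9-C2-C5 is -172° at the top of the barrier. At the top of the barrier, where C4 meets N1, H3···N1 is down to 2.42 Å. At the top of the barrier, where C6 meets C5, H6···H8 is down to 2.17 Å. C9-C2 is 1.47 Å at all three points, and the angle C9-C2-C5 stays at 125° throughout. The potential imitates ωB97M-V/def2-TZVPD.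

Now the energies. Gas-phase electronic energy is meant, counted from the starting minimum. Going over the top costs a 2.6 kcal/mol barrier. The barrier is that of a single initial conformer. The end lies at 0.0 kcal/mol against the start, which counts as level. Only this passage was computed, not the one that brings C4 past C5.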